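`C[N-:1][N+:3]#[C:8]C(F)(F)F.CC(=O)O[CH:9]=[CH2:6]`

Notes to self. Trifluoromethyl on C8, methyl on N1, an acetate oxygen on C9: those are the groups at the reacting atoms of `C[N-:1][N+:3]#[C:8]C(F)(F)F.CC(=O)O[CH:9]=[CH2:6]>>CC(=O)O[C@@H:9]1[N:1](C)[N:3]=[C:8](C(F)(F)F)[CH2:6]1`. As drawn, from left to right, this step is a 1,3-dipolar cycloaddition of a nitrile imine to an alkene.

Left side, first molecule, `C[N-:1][N+:3]#[C:8]C(F)(F)F`: a three-atom unit of N1, N3 and C8, with a formal negative charge on N1, a formal positive charge on N3, and a triple bond from N3 to C8. Left side, second molecule, `[CH2:6]=[CH:9]OC(C)=O`, is vinyl acetate: C9 and C6 are its two alkene carbons, C9 also holds one hydrogen, and C6 is a methylene end. Right side, `CC(=O)O[C@H:9]1[CH2:6][C:8](C(F)(F)F)=[N:3][N:1]1C`: one neutral molecule with a five-membered ring made of C9, N1, N3, C8 and C6. Two bonds form, C8-C6 and N1-C9, and none breaks as drawn. C6-C9 drops to a single bond. C8-N3 is a double bond on the product side. The formal charges on N1 and N3 are gone there. C9 is now a stereocentre, drawn with one defined configuration, its four partners being hydrogen, the acetate oxygen, N1 and C6.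

The comparison is of electronic energies in the gas phase; reaction energies are differences between the separate, relaxed molecules of the two sides; both levels are run on one set of geometries, from B3LYP-D3(BJ)/def2-SVP. From B3LYP/def2-SVP to B3LYP-D3(BJ)/def2-SVP this step's reaction energy goes from -66.9 kcal/mol to -74.3 kcal/mol; that is a shift of -7.4 kcal/mol. Within the class, over 323 counted steps, the shift has a median of -7.1 kcal/mol, eight of ten from -9.2 kcal/mol to -5.6 kcal/mol; among those counted, this step lies inside that span. Given a further step of the class, take 7.1 kcal/mol off its reaction energy at B3LYP/def2-SVP to estimate the one at B3LYP-D3(BJ)/def2-SVP, with a margin of 2.1 kcal/mol, as far as that span reaches from the median; the margin is on the shift between the two levels alone, not on how accurate either level is. On this step: -66.9 kcal/mol less 7.1 kcal/mol gives -74.0 kcal/mol, against -74.3 kcal/mol at B3LYP-D3(BJ)/def2-SVP, 0.3 kcal/mol away, inside the margin.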